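On seeing the structures, the forecaster thought of an isopropyl group that would shift from one ring carbon to its neighbour as a three-membered ring opens. The reaction is `[H]/N=[C:3]1/[NH:5][CH:6]1[CH:8](C)C>>[H]/N=[C:3](\[CH:6]=[N:5]/[H])[CH:8](C)C`. In the reactant `[H]/N=[C:3]1/[NH:5][CH:6]1[CH:8](C)C` the atoms C3, N5 and C6 make up the small ring; C3 carries an exocyclic imine and C6 carries the isopropyl carbon C8. In the product `[H]/N=[C:3](\[CH:6]=[N:5]/[H])[CH:8](C)C` the ring is gone. C8-C3 forms, C8-C6 breaks, C3-N5 breaks, and C6-N5 rises to a double bond. The reacting atoms C3, N5, C6 and C8 form a ring of four atoms at the transition state.

The forecaster reasoned that opening the ring and building two adjoining imine groups should release energy. It reasoned that the cost would lie in changing three bonds at once. As C3-N5 stretches, C3 was expected to take on cationic character, which the forecaster thought the exocyclic imine nitrogen could offset only in part. The migrating group would have to bridge C6 and C3 while C6 was expected to build its double bond to N5. The forecaster judged a secondary alkyl group a reasonable migrator, and it judged the developing imine at C6 a decent home for the electrons left behind. The forecaster concluded that the barrier should stay below the cost of a simple homolytic ring opening. For the geometry, the forecaster pictured C3-N5 as clearly broken but not distant, and it pictured C8-C3 as still long. The forecaster argued that the energy release would pull the saddle point toward the reactant side, and it argued that the reorganisation of three bonds would push toward synchrony. From these two pulls it guessed a central transition state.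

Now the geometry of the calculated saddle point. The calculation gives 2.32 Å for C8-C3 and 1.93 Å for C8-C6 and 2.43 Å for C3-N5 at the transition state. On the two bonds to the migrating carbon: C8-C3 at the transition state, 2.32 Å, is longer than C8-C6, 1.93 Å. How much bonding stands behind these distances needs a definition: bond orders are Wiberg bond orders in the IAO basis and charges are IAO charges, at B3LYP-D3(BJ)/def2-SVP on the data set's geometries. The calculation gives a bond order of 0.28 for C8-C3 at the transition state, a bond order of 0.45 for C8-C6 and a bond order of 0.25 for C3-N5. The bond between the former ring atoms C6 and N5 shows a bond order of 1.46 for C6-N5. On how far each bond has come: C8-C3 stands at 28% of its change in bond order, C8-C6 stands at 55% of its change in bond order, and C3-N5 stands at 81% of its change in bond order. On the average: the three forming and breaking bonds have made 55% of their change in bond order on average. The charges at the ends of the opened ring bond come out as a charge of 0.20 e on C3 and a charge of -0.63 e on N5.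

The energies need a convention: barriers are counted from the reactant as the data set optimised it on its own; unless something else is named they are given in electronic energy, in the gas phase, at B3LYP-D3/TZVP. The saddle point and the energies, at B3LYP-D3/TZVP, come from the RGD1 data set, which assigned the saddle point to this reaction with a trained classifier and reports no path followed from it at a DFT level; ours, on the data set's geometries, are the bond orders and charges, at B3LYP-D3(BJ)/def2-SVP. For the forward step the calculation gives a barrier of 57.6 kcal/mol in electronic energy at B3LYP-D3/TZVP in the gas phase (above the reactant as the data set optimised it on its own). Between the two sides it gives a reaction energy in electronic energy at B3LYP-D3/TZVP in the gas phase (between the molecules of the two sides, each as the data set optimised it on its own) that comes to -20.8 kcal/mol. For the way back it gives a reverse barrier in electronic energy at B3LYP-D3/TZVP in the gas phase (above the product as the data set optimised it on its own) that comes to 78.5 kcal/mol.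

The verdicts come item by item. On the new carbon-carbon contact: the blind forecast of 2.10 Å for C8-C3 at the transition state came out 0.22 Å too short. On the opened ring bond: the forecast of 2.05 Å for C3-N5 came out 0.38 Å too short. On the position of the saddle point: the blind forecast that the transition state would be central holds: the saddle point is central. On the height of the barrier: the blind forecast of 38.0 kcal/mol for the barrier in electronic energy at B3LYP-D3/TZVP in the gas phase (above the reactant as the data set optimised it on its own) came out 19.6 kcal/mol too low.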